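In the diene `Cl[c:9]1[cH:4][cH:8][cH:6]o1`, a five-membered ring, C9 carries the chlorine and is joined to the ring oxygen, as is C6, which carries a hydrogen. C4 and C8 are the two inner carbons. In the alkene `[CH2:5]=[CH:3]C(=O)N(C)C`, C3 carries the dimethylamide carbonyl group and C5 is the methylene end. The labelled step is `Cl[c:9]1o[cH:6][cH:8][cH:4]1.CN(C)C(=O)[CH:3]=[CH2:5]>>CN(C)C(=O)[C@H:3]1[C@H:6]2O[C@:9](Cl)([CH:4]=[CH:8]2)[CH2:5]1`. Two bonds form, C9-C5 and C6-C3. C9-C4, C8-C6 and C5-C3 each drop to a single bond, and C4-C8 rises to a double bond. At the transition state the reacting atoms form a ring of six atoms, in the exo arrangement, with the amide carbonyl group s-cis to the C5-C3 double bond. In the product `CN(C)C(=O)[C@@H]1C[C@@]2(Cl)C=C[C@@H]1O2` the chlorine stands on a bridgehead carbon next to the oxygen bridge.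

How high is the climb, read from these structures alone? The forecaster reasoned that the furan ring gives up much of its cyclic stabilisation on addition, so that barriers of this kind should be high. The forecaster argued that the amide nitrogen feeds its lone pair into the carbonyl group, which should leave the alkene a weak electrophile and push the barrier up. It reasoned that placing the chlorine and the amide in a one-three relation around the new ring would give only a slight polar stabilisation. For the reaction energy the forecaster thought that the lost ring stabilisation and the bicyclic frame would offset much of the gain from turning two pi bonds into two sigma bonds.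

For the energies a convention is needed: the level is ωB97M-V/def2-TZVP//B3LYP-D3(BJ)/def2-SVP in the gas phase and the energies are given in electronic energy, unless something else is named; a barrier is counted from the separated molecules. The saddle point then stands at an 18.8 kcal/mol barrier in electronic energy above the separated molecules at ωB97M-V/def2-TZVP//B3LYP-D3(BJ)/def2-SVP in the gas phase. The blind forecast of 25.0 kcal/mol for the barrier in electronic energy above the separated molecules at ωB97M-V/def2-TZVP//B3LYP-D3(BJ)/def2-SVP in the gas phase lies 6.2 kcal/mol over the calculated value. Across the whole step the calculation finds a reaction energy of -18.3 kcal/mol in electronic energy between the separate, relaxed molecules of the two sides at ωB97M-V/def2-TZVP//B3LYP-D3(BJ)/def2-SVP in the gas phase. On the energy of reaction, the blind forecast of -12.0 kcal/mol for the reaction energy in electronic energy between the separate, relaxed molecules of the two sides at ωB97M-V/def2-TZVP//B3LYP-D3(BJ)/def2-SVP in the gas phase lies 6.3 kcal/mol over the calculated value.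

The same saddle point can be counted from another starting point. The two partners form a complex, and from there the calculation gives a 25.1 kcal/mol barrier in electronic energy above the complex of the two partners at ωB97M-V/def2-TZVP//B3LYP-D3(BJ)/def2-SVP in the gas phase.

The geometries can also be kept and the level changed: the barrier in electronic energy above the separated molecules in the gas phase, always with the saddle point and the minima on both sides as optimised at B3LYP-D3(BJ)/def2-SVP, comes to 15.3 kcal/mol at B3LYP-D3(BJ)/def2-SVP, 14.6 kcal/mol at B3LYP-D3(BJ)/6-31G(d), 14.9 kcal/mol at PBE0-D3(BJ)/def2-TZVP, 17.8 kcal/mol at ωB97X-D/def2-SVP and 18.8 kcal/mol at ωB97M-V/def2-TZVP. Against the level of the geometries, in electronic energy in the gas phase, the change from B3LYP-D3(BJ)/def2-SVP to ωB97X-D/def2-SVP//B3LYP-D3(BJ)/def2-SVP raises the barrier, counted from the separated molecules, by 2.5 kcal/mol. For another functional, in electronic energy in the gas phase, the change from B3LYP-D3(BJ)/def2-SVP to PBE0-D3(BJ)/def2-TZVP//B3LYP-D3(BJ)/def2-SVP moves the barrier, counted from the separated molecules, by 0.4 kcal/mol, which counts as about the same.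

What surrounds the molecules is the last thing to be varied. Going from the gas phase to the SMD (solvation model based on density) continuum model of acetonitrile at B3LYP-D3(BJ)/def2-SVP, in electronic energy, lowers the barrier, counted from the separated molecules, by 1.2 kcal/mol. Going from the gas phase to the SMD (solvation model based on density) continuum model of toluene at B3LYP-D3(BJ)/def2-SVP, in electronic energy, moves the barrier, counted from the separated molecules, by 0.2 kcal/mol, which counts as about the same.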